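Here is the reaction as drawn, with its labelled atoms: `O=C(c1ccc([C:3]#[N+:8][S-:5])cc1)C(F)(F)F.Br[C:1]#[CH:7]>>O=C(c1ccc(-[c:3]2[n:8][s:5][cH:7][c:1]2Br)cc1)C(F)(F)F`. The step drawn here, read from left to right, is a 1,3-dipolar cycloaddition of a nitrile sulfide to an alkyne.

Which bonds have to be made, and which have to be broken? Two bonds form: C3-C1 and S5-C7. No bond breaks outright. C3-N8 and C1-C7 are each drawn as triple bonds on the left, and each is a ring bond on the right.

What is the first molecule? You have a chain of three atoms, C3, N8 and S5, with C3 triple-bonded to N8 and N8 singly bonded to S5. As drawn, N8 carries a formal positive charge and S5 a formal negative charge. C3 is bonded to a benzene ring. At the para position, that ring bears a trifluoroacetyl group, a ketone carbonyl with a trifluoromethyl group on its carbon. This group stays as drawn on both sides of the arrow.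

And the second molecule? It is bromoacetylene, two carbons joined by the triple bond C1-C7. C1 bears the bromine atom and C7 bears a hydrogen atom. The two ends are different. Note which goes where: C1, with its bromine, bonds to C3, the carbon on the benzene ring, while C7, with its hydrogen, bonds to the sulfur atom S5.

What is new in the product? It has a new five-membered ring with no formal charges. C3 now bears the benzene ring, and C1 keeps its bromine.

Geometries from B3LYP-D3(BJ)/def2-SVP; on them electronic energies in the gas phase, barriers from the separated molecules. Between B3LYP/def2-SVP and B3LYP-D3(BJ)/def2-SVP this step's barrier moves by -8.3 kcal/mol: from 16.1 kcal/mol to 7.8 kcal/mol. Its class, 298 steps computed alike, has a median of -8.1 kcal/mol for that change, with eight of ten from -10.0 kcal/mol to -6.1 kcal/mol: this step lies inside that span. The barrier at B3LYP/def2-SVP with the class's median added came within 2.0 kcal/mol of the barrier at B3LYP-D3(BJ)/def2-SVP in eight of ten or more of these steps: allow for as much on a next step of the class. This step's own sum, 8.0 kcal/mol, misses its barrier at B3LYP-D3(BJ)/def2-SVP by 0.2 kcal/mol: within the allowance.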